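`O=[S:9]1(=O)[CH2:7][CH:8]=[C:5](c2ccccc2F)[CH2:1]1>>O=[S:9]=O.Fc1ccccc1[C:5]([CH:8]=[CH2:7])=[CH2:1]`

`O=[S:9]1(=O)[CH2:7][CH:8]=[CH:5][CH2:1]1>>O=[S:9]=O.[CH2:7]=[CH:8][CH:5]=[CH2:1]`

Read from left to right, both reactions drawn here are of one class: each is a cheletropic loss of sulfur dioxide from a 3-sulfolene to a diene.

One change separates the two structures: C5 carries a 2-fluorophenyl group in the 2-fluorophenyl member and a hydrogen in the hydrogen member. Everything else in the drawing is shared. Each reactant is a five-membered ring of one sulfur and four carbons, and the sulfur carries two oxygens. Going round the ring: S9, then the methylene C7, then C8, double-bonded to C5, then the methylene C1, back to S9. In both members two bonds break, C7-S9 and C1-S9, and no bond forms between atoms that were unbonded. The double bond moves along the carbon chain: C7-C8 rises to a double bond, C5-C1 rises to a double bond, and C8-C5 drops to a single bond. Note where the changed group stands: on C5, an atom with no bond to S9, next to C1, one of the two carbons whose bond to S9 breaks. Its fluorine stands on the aryl ring carbon adjacent to the one bonded to C5. S9 leaves with its two oxygens as sulfur dioxide. The chain C7, C8, C5, C1 is the diene: plain butadiene in the hydrogen member, butadiene with the 2-fluorophenyl group on C5 in the 2-fluorophenyl member.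

The zero of both barriers is the reactant at its lowest located minimum; no structure is optimised anew for the other kind of energy: geometries and harmonic frequencies are those of B3LYP-D3(BJ)/def2-SVP; gaps of 1.0 kcal/mol or less are left uncalled; all barriers here come from one level, B3LYP-D3(BJ)/def2-SVP, in the gas phase; a free energy here means 298.15 K and an ideal gas at 1 atm for every molecule.

The 2-fluorophenyl member's barrier stands at 20.3 kcal/mol and the hydrogen member's at 19.3 kcal/mol in electronic energy; with 1.0 kcal/mol between the two, the barriers are too close to call.

For the 2-fluorophenyl member the barrier in free energy is 17.8 kcal/mol, for the hydrogen member it is 16.6 kcal/mol; between the two lies a gap of 1.2 kcal/mol, the hydrogen member being the lower.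

The change from electronic energy to free energy moves the 2-fluorophenyl member's barrier by -2.5 kcal/mol and the hydrogen member's by -2.7 kcal/mol; with its sign, as the hydrogen member's barrier less the 2-fluorophenyl member's, the gap reads -1.0 kcal/mol and then -1.2 kcal/mol: a move of 0.2 kcal/mol.

Across 397 counted pairs of 293 reactions in this class, the median size of a barrier's move is 2.5 kcal/mol, that of a gap's move 0.4 kcal/mol; 1.2 kcal/mol or less holds for eight of ten gaps; 225 of the pairs have a gap that is called in electronic energy: in free energy the order is kept in 179 of these, turned round in none and too close to call in 46; the count holds this pair too.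

When a further pair of the class is taken up, the estimate of the gap in free energy is the gap in electronic energy, to within 1.2 kcal/mol in eight cases of ten; a single barrier is another matter: its median move, 2.5 kcal/mol, is at least twice the gap's, 0.4 kcal/mol; these numbers leave aside how near the harmonic treatment comes to the truth.

For this pair the gap's move is 0.2 kcal/mol: within the 1.2 kcal/mol of eight in ten; too close to call in electronic energy, the pair's order is called in free energy: the hydrogen member has the lower barrier.

How often such an estimate holds was counted on some computed cases of the class; for further cases it may hold less often.

Outside that comparison, on the same geometries, the more reliable ωB97M-V/def2-TZVP gives electronic barriers of 33.5 kcal/mol for the 2-fluorophenyl member and 33.4 kcal/mol for the hydrogen member.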